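`Fc1cc(F)cc([C:1](=[O:4])[SiH3:7])c1`

Study note, straight from the drawing: the reacting atoms hang on a benzene ring, with C1 bonded directly to a ring carbon, and that ring carries two fluorines, each meta to C1. The whole step as drawn: `Fc1cc(F)cc([C:1](=[O:4])[SiH3:7])c1>>Fc1cc(F)cc([C:1][O:4][SiH3:7])c1`.

As drawn, from left to right, this step is a 1,2-shift of silicon from carbon to oxygen in an acylsilane.

Left side, `[O:4]=[C:1]([SiH3:7])c1cc(F)cc(F)c1`: C1 is the carbonyl carbon, double-bonded to O4 and single-bonded to Si7 and to the ring, giving it three neighbours and no hydrogen. O4 is terminal, bonded to C1 alone. Si7 carries three hydrogens, and C1 is its one carbon neighbour. Right side, `Fc1cc(F)cc([C:1][O:4][SiH3:7])c1`: an isomer of the left-hand molecule, with no formal charge drawn on either side. Here C1 has two bonds, one to the ring carbon and one to O4, which makes it a neutral divalent carbon and the product a carbene. O4 stands between C1 and Si7 as a two-coordinate oxygen, and Si7 keeps its three hydrogens as its other neighbours. The new bond is Si7-O4. Si7-C1 breaks, and C1-O4 drops to a single bond.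

One set of geometries, optimised at B3LYP-D3(BJ)/def2-SVP, serves both levels; electronic energies in the gas phase are used throughout; a reaction energy is the difference between the reactant and the product, each at its lowest located minimum. At M06-2X/def2-TZVP this step's reaction energy is 25.5 kcal/mol; at ωB97M-V/def2-TZVP it is 26.3 kcal/mol: the reaction energy shifts by +0.8 kcal/mol. Among the 105 steps counted for this class, the median shift is +0.6 kcal/mol and eight of ten fall between +0.3 kcal/mol and +0.8 kcal/mol; among those counted, this step lies at the upper end of that span. For a further step of this class, add 0.6 kcal/mol to the value at M06-2X/def2-TZVP, and the result estimates its reaction energy at ωB97M-V/def2-TZVP, usually to within 0.3 kcal/mol, that span's farthest reach from its median; what the margin covers is the shift's spread among the counted steps, not the error of either level. Applied to this step, the rule turns 25.5 kcal/mol into 26.1 kcal/mol (plus 0.6 kcal/mol); the value computed at ωB97M-V/def2-TZVP is 26.3 kcal/mol, 0.2 kcal/mol away, inside the margin.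

How often such an estimate holds was counted on some computed cases of the class; for further cases it may hold less often.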